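`C1CCC([C@@H:8]([CH:1]=[CH2:6])[S:5][C:9]#[N:4])C1`

What happens to this sulfur-to-nitrogen shift when the cyclopentyl group on C8 is replaced by a 3-pyridyl group?

One group changes, and it is the group on C8. The cyclopentyl member starts from `[CH2:6]=[CH:1][C@@H:8]([S:5][C:9]#[N:4])C1CCCC1`, where C8 bears a five-membered ring of carbon atoms. The 3-pyridyl member starts from `[CH2:6]=[CH:1][C@@H:8]([S:5][C:9]#[N:4])c1cccnc1`, where C8 bears a six-membered ring that contains one nitrogen atom. Let us read the labelled reaction of the 3-pyridyl member: `c1cncc([C@@H:8]([CH:1]=[CH2:6])[S:5][C:9]#[N:4])c1>>c1cncc(/[CH:8]=[CH:1]/[CH2:6][N:4]=[C:9]=[S:5])c1`. The cyclopentyl member carries the same labels on its reacting atoms.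

C8 holds S5 in the reactant, and the drawing removes that link. The changed group therefore stands on an atom that loses a bond: S5-C8 breaks. At the other end of the chain, N4 reaches over to the terminal carbon, and N4-C6 forms. Meanwhile C8-C1 and S5-C9 rise to double bonds, C1-C6 drops to a single bond and N4-C9 drops from a triple to a double bond. The reacting atoms form a ring of six atoms at the transition state.

That leaves three open questions. How high is the barrier in each member? How far has each of the two bonds come at the transition state? Where does each member end up?

Start with the energies: the level is ωB97M-V/def2-TZVP//B3LYP-D3(BJ)/def2-SVP in the gas phase and the energies are given in electronic energy, unless something else is named; a barrier is counted from the reactant at its lowest located minimum. For the barrier, going from the cyclopentyl member to the 3-pyridyl member lowers the barrier in electronic energy above the reactant at its lowest located minimum at ωB97M-V/def2-TZVP//B3LYP-D3(BJ)/def2-SVP in the gas phase by 2.3 kcal/mol, from 24.8 kcal/mol to 22.5 kcal/mol.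

Now look inside the two transition states, beginning with the bond on the changed carbon and setting it beside the new bond. The charges are IAO charges and the bond orders are of Wiberg's kind, in the IAO basis, at B3LYP-D3(BJ)/def2-SVP. S5-C8 is further along than N4-C6 at the transition state of the 3-pyridyl member, and at the transition state of the cyclopentyl member, N4-C6 is less advanced than S5-C8. On the path as a whole, the transition state is central in both members. Bond by bond and atom by atom, the two members are about the same in the share of its change in bond order that N4-C6 has made, the share of its change in bond order that S5-C8 has made, the charge on N4, the charge on S5 and the charge on C6, all at the transition state.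

The changed carbon itself comes next. The 3-pyridyl member shows -0.05 e on C8 at the transition state of the 3-pyridyl member, and the cyclopentyl member shows -0.03 e on C8 at the transition state of the cyclopentyl member.

Where does the step end? Comparing the two products with their reactants, the reaction energy in electronic energy between the reactant and the product, each at its lowest located minimum at ωB97M-V/def2-TZVP//B3LYP-D3(BJ)/def2-SVP in the gas phase for the 3-pyridyl member, -7.8 kcal/mol, is lower than that for the cyclopentyl member, -4.4 kcal/mol.

Now set this beside the first pair of barriers: the barrier in electronic energy above the reactant at its lowest located minimum at B3LYP-D3(BJ)/def2-SVP in the gas phase for the cyclopentyl member, 16.3 kcal/mol, is higher than that for the 3-pyridyl member, 12.4 kcal/mol.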